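`N#[C:5][c:1]1ccc([cH:7][c:3]1-[c:8]1[cH:9]ncc2[c:2]1[cH:4]ccc2)C(c1nc2c(ccc(n2)N2CCC(CC2)N(C)C)[nH]1)=O`

A substituted benzene ring and an isoquinoline ring system sit at the ends of the single bond between C3 and C8 in this molecule: `N#[C:5][c:1]1ccc([cH:7][c:3]1-[c:8]1[cH:9]ncc2[c:2]1[cH:4]ccc2)C(c1nc2c(ccc(n2)N2CCC(CC2)N(C)C)[nH]1)=O`. The isoquinoline joins a pyridine ring to a benzene ring, both six-membered, with C2 at the fusion and the ring nitrogen bonded to C9. The benzene ring on C3 also holds a ketone carbonyl, which leads to a fused imidazole and pyridine pair, and that pyridine ring is bonded to the nitrogen of a piperidine with a dimethylamino group on the opposite ring carbon. Around C3-C8, C1 bears a cyano group, C7 bears a hydrogen, C2 belongs to a fused ring and C9 bears a hydrogen. C5 is the carbon of that cyano group, H7 sits on C7, H4 sits on the ring carbon bonded to C2, and H9 sits on C9. The step is the passage of two linked aromatic rings through one plane. The benzene ring and the isoquinoline turn against each other about C3-C8, while the ketone arm and the piperidine ride along with the first ring. OrbMol v2 (a neural network potential) yielded both energies and geometries. The drawing leaves several matters open. How far does the twist travel, and which atoms meet as the rings pass? How short do those contacts become? Does the bond itself stretch, or the angle at C3 open? What does the passage cost in energy, and where does the end lie against the start? The twist about C3-C8 passes from about 60° through 7° at the top to about 60°. At the top C1 faces C9 and C7 faces C2. At the top the torsion C1-C3-C8-C2 comes to 170°. At the top, where C1 meets C9, C5···H9 is down to 2.11 Å. At the top, where C7 meets C2, H7···H4 is down to 1.64 Å. At the outset C3-C8 is 1.48 Å, at the top 1.50 Å, at the finish 1.48 Å. The angle C7-C3-C8 is 121° at the outset, 122° at the top and 120° at the finish. The potential mimics ωB97M-V with def2-TZVPD. The energies come from that same path, taken at the same three points. Numbers mean gas-phase electronic energy, counted from the starting minimum, save where noted. The passage carries a barrier of 17.1 kcal/mol in electronic energy and a barrier of 18.4 kcal/mol in free energy at 298 K, low modes treated after Grimme. The path started from one initial conformer. The end lies at 0.1 kcal/mol in electronic energy against the start, which counts as level. In free energy at 298 K the end lies at 0.1 kcal/mol against the start. A second flat form, C1 beside C2, was left out.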